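Question: for `C[CH2:4]OC[C:3]#[N:9]>>C[C@H:4]1OC/[C:3]1=[N:9]/[H]`, which bonds change, how far has each come at the saddle point, and how high is the barrier?

In the reactant `C[CH2:4]OC[C:3]#[N:9]`, C4 carries a methyl group, the ether oxygen and the hydrogen H4. The oxygen is joined through one methylene group to C3, the carbon of the cyano group, whose nitrogen is N9. In the product `[H]/[N:9]=[C:3]1/CO[C@@H:4]1C`, C4 is bonded to C3, so a four-membered ring containing the oxygen has closed, and the former H4 sits on N9. C4-C3 forms, N9-H4 forms, and C4-H4 breaks. The triple bond drawn between C3 and N9 is drawn as a double bond in the product. The four reacting atoms C4, H4, N9 and C3 make up a ring of four at the transition state.

The forecaster reasoned that a hydrogen shift within four centres is geometrically poor. It reasoned that the small ring and the bending of the linear cyano group would both be paid for at the saddle point. The forecaster judged that the oxygen and the methyl group on C4 would help only mildly, and that the nitrogen would be a weak acceptor of hydrogen. The barrier was therefore expected to be very high. The hydrogen was expected to lie roughly equally distant from C4 and N9. The forecaster argued that a stretched bond from carbon to hydrogen should give up bond order faster than a new bond from nitrogen to hydrogen picks it up, and that H4 should detach before N9 has bent to receive it.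

The data set of Grambow, Pattanaik and Green reports no path followed down from this saddle point; it checked that the motion of the imaginary mode fits the bonds that change. The saddle point and the energies at ωB97X-D3/def2-TZVP are the set's: enthalpies in the gas phase, each side as the set optimised it. Ours, at B3LYP-D3(BJ)/def2-SVP on the set's geometries, are the bond orders (Wiberg, IAO basis), the IAO charges and any energy named at that level.

The geometry of the saddle point shows C4-C3 at 1.96 Å and N9-H4 at 1.36 Å and C4-H4 at 1.70 Å at the transition state. On the new bond to nitrogen: the forecast of 1.30 Å for N9-H4 came out 0.06 Å too short, which counts as a hit. On the bond that breaks: the forecast of 1.38 Å for C4-H4 came out 0.32 Å too short. For reference, the calculation gives a C4-H4 distance of 1.10 Å in the reactant.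

How far has each bond come? In bond order, C4-H4 has made 87% of its change in bond order at the transition state, and N9-H4 has made 27% of its change in bond order. On these two bonds to hydrogen: the blind forecast that C4-H4 would be further along than N9-H4 at the transition state holds: at the transition state, C4-H4 is further along than N9-H4. For the ring closure, C4-C3 has made 36% of its change in bond order at the transition state. On the whole, the three forming and breaking bonds have made 50% of their change in bond order on average, and this is a central transition state. What does H4 carry? The calculation gives 0.12 e on H4 in the reactant, and beside it 0.37 e on H4 at the transition state.

Now the energies. The calculation gives a barrier of 97.5 kcal/mol above the reactant. On this height: the blind forecast of 68.0 kcal/mol for the barrier came out 29.5 kcal/mol too low. Between the two sides the calculation gives a 12.2 kcal/mol reaction energy. For the back reaction it gives an 85.3 kcal/mol reverse barrier above the product.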